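`C[O:3][C@H:4](C)[CH2:8][OH:9]`

The bonds that change lie in a ring of four atoms: O3, C4, C8 and O9. In the reactant `C[O:3][C@H:4](C)[CH2:8][OH:9]` the methoxy oxygen O3 sits on C4, the carbon that also bears a methyl group, and the hydroxyl oxygen O9 sits on the neighbouring methylene carbon C8. In the product `C[O:3][CH2:8][C@H:4](C)[OH:9]` the two oxygens have changed places. The C4 to C8 bond is there on both sides, drawn single in each.

Four bonds change. C4-O3 breaks and C8-O9 breaks. C4-O9 forms and C8-O3 forms. Each carbon gives up one oxygen and takes the other, and each oxygen keeps its own methyl group or hydrogen.

That leaves several things open. How stretched are the four carbon-oxygen contacts at the saddle point? Do the breaking bonds and the forming bonds stand at the same stage there? Does it matter that C4 carries a methyl group and C8 does not?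

For the distances, the calculation gives C4-O9 at 2.00 Å and C8-O3 at 1.92 Å and C4-O3 at 2.01 Å and C8-O9 at 1.93 Å at the transition state. On the two bonds that break, C4-O3 at the transition state, 2.01 Å, is longer than C8-O9, 1.93 Å. On the two that form, C4-O9 at the transition state, 2.00 Å, is longer than C8-O3, 1.92 Å.

Distances say only so much about how much bonding is left, and for that I turn to bond orders: by bond order is meant the Wiberg bond order in the IAO basis, by charge the IAO charge, at B3LYP-D3(BJ)/def2-SVP on the data set's geometries. For the two old bonds the calculation finds that C4-O3 has made 64% of its change in bond order at the transition state, and C8-O9 has made 59% of its change in bond order. For the two new bonds, C4-O9 has made 35% of its change in bond order, and C8-O3 has made 39% of its change in bond order. Comparing break and make at the methyl-bearing carbon, at the transition state, C4-O3 is further along than C4-O9. At the methylene carbon, at the transition state, C8-O9 is further along than C8-O3. Across the ring, the four forming and breaking bonds have made 49% of their change in bond order on average at the transition state, and the transition state is central.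

Where does the charge sit in this four-membered arrangement? The calculation puts a charge of 0.14 e on C4 at the transition state and a charge of -0.01 e on C8. The oxygens carry a charge of -0.52 e on O3 and a charge of -0.66 e on O9.

Now the cost of this swap. A word on conventions: energies are given in electronic energy at B3LYP-D3/TZVP in the gas phase, unless something else is named, and a barrier is counted from the reactant as the data set optimised it on its own. The energies are the RGD1 data set's own, at B3LYP-D3/TZVP; the set assigned the saddle point to this reaction with a trained classifier and reports no path followed from it at a DFT level; bond orders and charges are ours, at B3LYP-D3(BJ)/def2-SVP on the data set's geometries.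

How high is the climb? The calculation gives a barrier of 78.3 kcal/mol in electronic energy at B3LYP-D3/TZVP in the gas phase (above the reactant as the data set optimised it on its own). How do the two isomers compare? The calculation gives a reaction energy of -1.3 kcal/mol in electronic energy at B3LYP-D3/TZVP in the gas phase (between the molecules of the two sides, each as the data set optimised it on its own). For the way back the calculation gives a reverse barrier in electronic energy at B3LYP-D3/TZVP in the gas phase (above the product as the data set optimised it on its own) that comes to 79.6 kcal/mol.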